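A: The problem as it is set. Take the step `N[C:6](=O)[N:2](O)N[CH:4]=[O:1]>>N[C:6](=O)[O:1][CH:4]1N[N:2]1O`. How high is the barrier, and which of N2-C4 and C6-O1 is further along at the transition state? For the convention, the level is B3LYP-D3/TZVP in the gas phase and the energies are given in electronic energy, unless something else is named; a barrier is counted from the reactant as the data set optimised it on its own.
The energies are the RGD1 data set's own, at B3LYP-D3/TZVP; the set assigned the saddle point to this reaction with a trained classifier and reports no path followed from it at a DFT level; bond orders and charges are ours, at B3LYP-D3(BJ)/def2-SVP on the data set's geometries.

B: Begin with the drawing, then. What is bonded to what?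

A: In the reactant N2 carries a hydroxyl group, the carbamoyl carbon C6 and a nitrogen that bears the formyl group, whose carbon is C4 and whose oxygen is O1. In the product C6 sits on O1, and N2 is bonded to C4, so a ring of three atoms closes from N2, C4 and the nitrogen between them.

B: So four bonds are involved.

A: Yes. N2-C4 forms, C6-O1 forms, N2-C6 breaks, and C4-O1 drops to a single bond. The four reacting atoms make a ring of four at the saddle point.

B: What would one say about the cost with the structures alone?

A: The forecaster reasoned that N2-C6 is partly conjugated and should not break cheaply. It thought that the small ring would be costly and that the product would give up conjugation at N2 for no return elsewhere, but it was mistaken to see no return, since a lone pair on O1 becomes conjugated with the C6 carbonyl. The forecaster pictured awkward angles at nitrogen while the carbamoyl group shifts across. On the acyl transfer it expected an even picture, with N2-C6 and C6-O1 stretched to equal lengths.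

B: And the height?

A: The calculation gives a barrier of 73.6 kcal/mol in electronic energy at B3LYP-D3/TZVP in the gas phase (above the reactant as the data set optimised it on its own). On the height, the blind forecast of 45.0 kcal/mol for the barrier in electronic energy at B3LYP-D3/TZVP in the gas phase (above the reactant as the data set optimised it on its own) came out 28.6 kcal/mol too low.

B: What lies on the other side of the saddle point?

A: For the two sides the calculation gives a reaction energy of 30.7 kcal/mol in electronic energy at B3LYP-D3/TZVP in the gas phase (between the molecules of the two sides, each as the data set optimised it on its own). The way back has a reverse barrier of 42.9 kcal/mol in electronic energy at B3LYP-D3/TZVP in the gas phase (above the product as the data set optimised it on its own).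

B: Now the geometry of the four-membered arrangement. How long are the three bonds there?

A: The saddle point shows 1.47 Å for N2-C4 and 1.93 Å for C6-O1 and 1.84 Å for N2-C6 at the transition state. For the forming bond of the transfer, the forecast of 1.95 Å for C6-O1 came out 0.02 Å too long, which counts as a hit. For the breaking one, the forecast of 1.95 Å for N2-C6 came out 0.11 Å too long, which counts as a hit.

B: Lengths of unlike bonds are awkward to set side by side. Are there bond orders?

A: There are, and the bond orders are of Wiberg's kind, in the IAO basis and the charges are IAO charges, at B3LYP-D3(BJ)/def2-SVP on the data set's geometries. The calculation finds N2-C4 with a bond order of 0.83 at the transition state and C6-O1 with a bond order of 0.36. The breaking bond appears as N2-C6 with a bond order of 0.45, and the formyl bond as C4-O1 with a bond order of 1.21.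

B: Turn those into shares of each bond's change between reactant and product.

A: For the ring closure, N2-C4 has made 88% of its change in bond order. For the transfer, C6-O1 has made 36% of its change in bond order, and N2-C6 has made 59% of its change in bond order.

B: That answers the second question.

A: It does: at the transition state, C6-O1 is less advanced than N2-C4. Over all three, on average the three forming and breaking bonds stand at 61% of their change in bond order at the transition state, and the saddle point is late.

B: How is the charge spread over the carbamoyl carbon and its two partners?

A: The calculation puts 0.53 e on C6 at the transition state, -0.56 e on O1 and 0.07 e on N2.

In short: a barrier of 73.6 kcal/mol in electronic energy at B3LYP-D3/TZVP in the gas phase (above the reactant as the data set optimised it on its own); N2-C4 further along than C6-O1 at the transition state.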